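Five atoms make up the ring in which the bonds change in `CC/[CH:9]=[N+:8](/C)[CH2-:5].CO/[CH:1]=[CH:3]/C>>CC[C@@H:9]1[N:8](C)[CH2:5][C@@H:1](OC)[C@@H:3]1C`: C9, N8 and C5 of the one partner, C1 and C3 of the other. The step drawn here, read from left to right, is a 1,3-dipolar cycloaddition of an azomethine ylide to an alkene. The azomethine ylide `CC/[CH:9]=[N+:8](/C)[CH2-:5]` is a chain of three atoms: C5, a methylene end with a formal negative charge, is bonded to N8, which bears a methyl group and a formal positive charge, and N8 is doubly bonded to C9, which bears an ethyl group and one hydrogen. The alkene `CO/[CH:1]=[CH:3]/C` offers the double bond C3-C1: C1 bears a methoxy group, C3 a methyl group, and each carries one hydrogen. Two bonds form, C9-C3 and C5-C1, so C9 is joined to the methyl-bearing carbon and C5 to the methoxy-bearing carbon. C9-N8 drops to a single bond, and C3-C1 drops to a single bond. Both formal charges are gone in `CC[C@H:9]1[C@@H:3](C)[C@H:1](OC)[CH2:5][N:8]1C`, a ring of four carbons and one nitrogen in which N8 keeps its methyl group, C9 its ethyl group, C1 its methoxy group and C3 its methyl group. Three ring carbons, C9, C1 and C3, are stereocentres as drawn. The shape of the transition state is exo, with the methyl group on the alkene as the reference group.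

In what comes next, unless the sentence names something else, read every energy as electronic energy at B3LYP-D3(BJ)/def2-SVP in the gas phase and every barrier as measured from the complex of the two partners. For the forming bonds, by bond order is meant the Wiberg bond order in the IAO basis. The pairs of atoms to watch are C9 with C3 and C5 with C1. 4% into the stretch of the path in which the bonds change, the electronic energy at B3LYP-D3(BJ)/def2-SVP in the gas phase stands at 3.3 kcal/mol above the complex of the two partners; C9-C3 is 2.85 Å long (bond order 0.06), C5-C1 is 2.88 Å long (0.07). Where does the transition state lie on this stretch? The transition state comes at 39% of the stretch of the path in which the bonds change. How high is the barrier to it? The calculation gives an 8.2 kcal/mol barrier at B3LYP-D3(BJ)/def2-SVP in the gas phase, in electronic energy, above the complex of the two partners, and next to it stands a 10.5 kcal/mol barrier at ωB97M-V/def2-TZVP//B3LYP-D3(BJ)/def2-SVP in the gas phase, in electronic energy, above the complex of the two partners. How far have the two forming bonds come at that saddle point? The two forming bonds have made 28% of their change in bond order at the transition state, on average: by that measure (under 40% early, over 60% late) it is early; where it lies on the way, in per cent of the stretch, is another measure. The path runs in one stage.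

The bonds to read once more are C9-C3 and C5-C1. 96% into the stretch of the path in which the bonds change, the electronic energy at B3LYP-D3(BJ)/def2-SVP in the gas phase stands at 38.6 kcal/mol below the complex of the two partners; C9-C3 is 1.78 Å long (bond order 0.89), C5-C1 is 1.69 Å long (0.91). At 96% of that stretch the path is not yet at its end: the energy there lies 15.8 kcal/mol above the minimum at the product end of the path. The step has a -54.4 kcal/mol reaction energy at B3LYP-D3(BJ)/def2-SVP in the gas phase, in electronic energy, between the minima at the two ends of the path.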